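Two bonds have to be made in `FC(F)(F)[C:3]#[N+:8][O-:2].FC(F)[C:4](C(F)(F)F)=[O:5]>>FC(F)[C@@:4]1(C(F)(F)F)[O:2][N:8]=[C:3](C(F)(F)F)[O:5]1`, C3-O5 and O2-C4, and the drawing marks none for breaking. As drawn, from left to right, this step is a 1,3-dipolar cycloaddition of a nitrile oxide to a carbonyl group. In the nitrile oxide, C3 carries a trifluoromethyl group and is triple-bonded to N8, which has a formal plus charge and is bonded to O2, the atom with the formal minus charge. The other partner is a ketone: C4 is double-bonded to O5 and carries a trifluoromethyl group and a difluoromethyl group, whose carbon also holds one hydrogen. Between them, the two partners bring eight fluorine atoms, three from the nitrile oxide and five from the ketone. The pairing is oxygen to carbon at both ends: the ketone's O5 goes to the carbon of the nitrile oxide, and the nitrile oxide's O2 goes to the ketone's carbon. The product is a ring of five atoms, C4, O2, N8, C3 and O5, with no formal charge on any of them. O5-C4 drops to a single bond, and C3-N8 is drawn as a double bond in the product. C4 now holds O2 and O5 beside its two fluorinated groups. With four different substituents, it is a stereocentre, and the product is drawn as one enantiomer. All barriers rest on electronic energies from B3LYP-D3(BJ)/def2-SVP; as its zero a barrier has the separated molecules; the geometries are those optimised in the gas phase, and a solvent model enters by single-point energies on them. This step has a barrier of 6.6 kcal/mol in the gas phase and one of 8.3 kcal/mol in a conductor-like polarizable continuum model of toluene: a change of +1.7 kcal/mol. Looking at all 72 counted steps of this class, the barrier shifts by a median of +1.5 kcal/mol, in eight of ten steps by +1.2 kcal/mol to +1.9 kcal/mol; this step, itself counted, lies within that span. Turning to a further step of this class, to get the barrier in the conductor-like model of toluene, add 1.5 kcal/mol to the one in the gas phase, plus or minus 0.4 kcal/mol, the farthest that the span runs from its median; no error of a continuum model is in that margin, only the spread of the shift. For the step at hand, 6.6 kcal/mol plus 1.5 kcal/mol gives 8.1 kcal/mol; computed in the conductor-like model of toluene, the barrier is 8.3 kcal/mol, and that leaves 0.2 kcal/mol, inside the margin; had nothing been added, 1.7 kcal/mol would lie between the two.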